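Start with what sits on the atoms that react, in the cyclopentyl member as drawn: `[CH2:7]=[NH+:2][CH2-:4].C[C:1](C1CCCC1)=[CH2:6]>>C[C@@:1]1(C2CCCC2)[CH2:4][NH:2][CH2:7][CH2:6]1`. The dipole `[CH2:7]=[NH+:2][CH2-:4]` is the same in all four members, and its carbons carry only hydrogens. C7 is a methylene end joined to N2 by a double bond, N2 holds the formal positive charge and one hydrogen, and C4 is a methylene end with the formal negative charge. On the alkene, C6 is a bare methylene end in every member, while C1 carries a methyl group and the group that varies.

That varied group is the whole difference, and it sits directly on a reacting carbon. The cyclopentyl member, `[CH2:6]=[C:1](C)C1CCCC1`, has a saturated five-carbon ring tied to C1 through one ring carbon. The cyclobutyl member, `[CH2:6]=[C:1](C)C1CCC1`, has a four-carbon ring in the same place. The tert-butoxy member, `[CH2:6]=[C:1](C)OC(C)(C)C`, puts an oxygen straight on C1, with a tertiary carbon and its three methyl groups behind that oxygen. The dimethoxymethyl member, `[CH2:6]=[C:1](C)C(OC)OC`, puts a carbon on C1, and that carbon bears one hydrogen and two methoxy groups, with each oxygen two bonds from C1. As drawn, then, there are two pairs: two all-carbon rings, and two groups with oxygen, one with oxygen on C1 and one with oxygen a step out.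

The bond work is the same in all of them. C7-C6 forms and C4-C1 forms in the same step, while C7-N2 drops to a single bond and C6-C1 drops to a single bond. The new bonds close a ring of five atoms, C1, C4, N2, C7 and C6, and C1 keeps both its methyl group and the varied group.

Now consider what one would guess from the drawings alone. The forecaster mistook the dipole, which is neutral overall and normally an electron donor, for a positively charged species that would draw electrons from the alkene. From that mistaken premise it reasoned that anything feeding the double bond should bring the barrier down, and that a group easing the positive charge should do the same. The forecaster expected that the oxygen on C1 of the tert-butoxy member would push electrons onto C6 and would give the lowest barrier. The forecaster judged that the two oxygens of the dimethoxymethyl member would reach toward the hydrogen on N2 and would ease the positive charge. It expected that this help would outweigh a mild electronic penalty and would put the member second. The forecaster thought that the two carbon rings would offer only weak donation and would give the two highest barriers. It expected that the smaller cyclobutyl ring would intrude less on the incoming dipole, and that cyclopentyl would give the highest barrier of the four.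

Now to the calculation. Unless the sentence names something else, read every energy as electronic energy at ωB97M-V/def2-TZVP on geometries from B3LYP-D3(BJ)/def2-SVP in the gas phase and every barrier as measured from the separated molecules. The blind forecast that the barriers would rise in the order the tert-butoxy member, the dimethoxymethyl member, the cyclobutyl member and the cyclopentyl member does not hold: in rising order of the barrier in electronic energy above the separated molecules at ωB97M-V/def2-TZVP//B3LYP-D3(BJ)/def2-SVP in the gas phase: the dimethoxymethyl member, -0.4 kcal/mol; the cyclobutyl member, 3.0 kcal/mol, and the cyclopentyl member, 3.0 kcal/mol, about the same; the tert-butoxy member, 6.1 kcal/mol. Across the series that comes to a range of 6.5 kcal/mol between the lowest and the highest value of the barrier in electronic energy above the separated molecules at ωB97M-V/def2-TZVP//B3LYP-D3(BJ)/def2-SVP in the gas phase in the series.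

Next, the transition states themselves. By bond order is meant the Wiberg bond order in the IAO basis, by charge the IAO charge, at B3LYP-D3(BJ)/def2-SVP. The transition state is early in all four members. On the carbon-ring side, on average the two forming bonds stand at 24% of their change in bond order at the transition state of the cyclopentyl member, and on average the two forming bonds stand at 25% of their change in bond order at the transition state of the cyclobutyl member. On the oxygen side, on average the two forming bonds stand at 27% of their change in bond order at the transition state of the tert-butoxy member, and on average the two forming bonds stand at 21% of their change in bond order at the transition state of the dimethoxymethyl member.

How evenly do the two new bonds share the work? C7-C6 and C4-C1 are about equally far along at the transition state of the tert-butoxy member, and at the transition state of the dimethoxymethyl member, C7-C6 and C4-C1 are about equally far along. At the transition state of the cyclobutyl member, C7-C6 and C4-C1 are about equally far along, and at the transition state of the cyclopentyl member, C7-C6 and C4-C1 are about equally far along. The carbon rings come with a synchronicity of 0.99 at the transition state of the cyclopentyl member and a synchronicity of 0.97 at the transition state of the cyclobutyl member. The oxygen groups come with a synchronicity of 0.96 at the transition state of the tert-butoxy member and a synchronicity of 0.94 at the transition state of the dimethoxymethyl member.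

Now the overall energy of each ring closure. In rising order of the reaction energy in electronic energy between the separate, relaxed molecules of the two sides at ωB97M-V/def2-TZVP//B3LYP-D3(BJ)/def2-SVP in the gas phase: the dimethoxymethyl member, -72.5 kcal/mol; the cyclopentyl member, -71.2 kcal/mol, and the cyclobutyl member, -70.9 kcal/mol, about the same; the tert-butoxy member, -66.7 kcal/mol. Does the reaction energy go along with the barrier here?

Among the four members, in every pair that differs in both, the lower barrier in electronic energy above the separated molecules at ωB97M-V/def2-TZVP//B3LYP-D3(BJ)/def2-SVP in the gas phase goes with the lower reaction energy between the separate, relaxed molecules of the two sides.

The charges on the reacting carbons come next. At the bare methylene end of the alkene the calculation finds -0.35 e on C6 at the transition state of the tert-butoxy member and -0.34 e on C6 at the transition state of the cyclopentyl member. That same end has -0.33 e on C6 at the transition state of the cyclobutyl member and -0.32 e on C6 at the transition state of the dimethoxymethyl member. Then the carbon that carries the varied group. In rising order of the charge on C1 at the transition state: the dimethoxymethyl member, -0.03 e; the cyclobutyl member, 0.00 e, and the cyclopentyl member, 0.00 e, about the same; the tert-butoxy member, 0.17 e. Does the charge on C1 at the transition state go along with the barrier?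

Among the four members, in every pair that differs in both, the lower barrier in electronic energy above the separated molecules at ωB97M-V/def2-TZVP//B3LYP-D3(BJ)/def2-SVP in the gas phase goes with the more negative charge on C1 at the transition state.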